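The bonds to make and break, read off `CC(C)[CH2:4][C:1](=[O:7])[N-:3][N+:6](C)(C)C>>CC(C)[CH2:4][N:3]=[C:1]=[O:7].C[N:6](C)C`: C4-N3 forms, C4-C1 breaks, N3-N6 breaks. The step drawn here, read from left to right, is a Curtius-type rearrangement of an N-acyl aminimide, the carbon group passing from the acyl carbon to nitrogen as the tertiary amine leaves. Start with the reactant, `CC(C)[CH2:4][C:1](=[O:7])[N-:3][N+:6](C)(C)C`: neutral overall, yet it carries two formal charges, on neighbouring nitrogens. N3 bears the minus charge and has exactly two neighbours, the acyl carbon C1 and N6. N6 bears the plus charge; its other three bonds go to methyl groups. C1 is the carbonyl carbon, with a double bond to O7 and single bonds to N3 and C4. C4 is a methylene carbon with two hydrogens, and its remaining bond goes to an isopropyl group. Worth remembering: the carbon that changes partner here is this methylene, a primary alkyl carbon. The one molecule gives two. `C[N:6](C)C` is trimethylamine, with N6 now a neutral nitrogen bearing its three methyl groups. `CC(C)[CH2:4][N:3]=[C:1]=[O:7]` is isobutyl isocyanate. New in it is the C4-N3 bond, and C1-N3 rises to a double bond: N3 now bears C4 and C1 and no charge, and C1 has two neighbours, N3 and O7, each joined by a double bond. Harmonic frequencies, geometries and energies all come from B3LYP-D3(BJ)/def2-SVP; an ideal gas, 1 atm, 298.15 K; both barriers are heights above the reactant at its lowest located minimum; throughout this class one molecule passes through the saddle point. The Gibbs free energy of activation is the electronic barrier plus the changes in zero-point energy and thermal enthalpy, plus the entropy term, which is minus the temperature times the change in entropy. -5.8 kcal/mol: that is the correction of this step, whose barrier is 32.5 kcal/mol in electronic energy and 26.7 kcal/mol in free energy. The class is counted over 33 steps: their median correction is -5.8 kcal/mol, and four in five of them fall between -6.1 kcal/mol and -5.3 kcal/mol; the step told here lies inside that range. Taking 5.8 kcal/mol off the electronic barrier of each of these steps gave the one in free energy to within 0.5 kcal/mol in at least four cases in five: the margin to keep. Here: 32.5 kcal/mol less 5.8 kcal/mol leaves 26.7 kcal/mol, against 26.7 kcal/mol computed: 0.0 kcal/mol apart, inside the margin.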